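How does the barrier of this rearrangement stand between two kinds of calculation, and what do I allow for on a next step of its class?

Let us begin with the drawing, `CO[C:4]([O:9][CH2:7][C:8](OC(C)(C)C)=[CH2:5])=[S:6]>>CO[C:4](=[O:9])[S:6][CH2:5][C:8](OC(C)(C)C)=[CH2:7]`, and see what sits on or next to the reacting atoms. C4 carries a methoxy group, a double bond to S6 and a single bond to O9. O9 is bonded to the methylene carbon C7, which is joined to C8. C8 carries a tert-butoxy group and a double bond to the terminal methylene carbon C5.

As drawn, from left to right, this step is a concerted [3,3] rearrangement of an O-allylic thiono compound to the S-allylic thiolo compound.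

The new bond is S6-C5, and O9-C7 breaks. C4-O9 rises to a double bond and S6-C4 drops to a single bond. C4 is now a carbonyl carbon bonded to the methoxy group and S6. C7-C8 rises to a double bond and C8-C5 drops to a single bond. C7 is now the methylene end of the double bond at C8, and C5 is a methylene group bonded to S6. At the saddle point, S6, C4, O9, C7, C8 and C5 form a ring of six atoms, in the chair shape.

On geometries from B3LYP-D3(BJ)/def2-SVP throughout: electronic energies in the gas phase, with barriers from the reactant at its lowest located minimum. +5.3 kcal/mol: by so much this step's barrier moves from B3LYP-D3(BJ)/def2-SVP, 28.1 kcal/mol, to ωB97M-V/def2-TZVP, 33.4 kcal/mol. The class's own record, 201 steps computed alike: a median move of +5.1 kcal/mol, eight of ten from +4.1 kcal/mol to +5.8 kcal/mol: this step lies inside that span. For a next step of this class computed alike, add the class's median to its barrier at B3LYP-D3(BJ)/def2-SVP and allow 1.0 kcal/mol either way for the barrier at ωB97M-V/def2-TZVP: of the steps counted, eight of ten or more bear that out. Taken as it is, this step's barrier at B3LYP-D3(BJ)/def2-SVP misses the one at ωB97M-V/def2-TZVP by 5.3 kcal/mol; adding the median gives 33.2 kcal/mol and leaves 0.2 kcal/mol: within the allowance. This step belongs to the 201 steps counted.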